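As drawn, `CNC(=O)/[CH:4]=[CH:2]/[CH2:8][O:5][C:3](C)=[CH2:1]` is an allyl vinyl ether. The vinyl carbon C3 carries a methyl group and the ether oxygen O5, and C1 is its methylene end. On the allyl side, C8 is the methylene group bound to O5, and C4 bears the N-methyl amide group. To reach `CNC(=O)[C@@H:4]([CH2:1][C:3](C)=[O:5])[CH:2]=[CH2:8]`, C1-C4 forms and O5-C8 breaks. C3-O5 rises to a double bond, as does C8-C2, while C1-C3 drops to a single bond, as does C2-C4. The reacting atoms form a ring of six atoms at the transition state, a chair.

The forecaster reasoned that the methyl group on C3 should help the rearrangement. It reasoned that the amide's conjugation with the alkene would be partly given up on the way, and that delocalisation of developing character at C4 into the amide carbonyl would partly compensate. The forecaster expected a barrier somewhat below that of the unsubstituted parent ether. For the reaction energy, the forecaster argued that trading the ether bond and an alkene for a ketone carbonyl should release much energy, and that the conjugation missing in the product would trim this.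

A convention comes before any energy: the level is ωB97M-V/def2-TZVP//B3LYP-D3(BJ)/def2-SVP in the gas phase and the energies are given in electronic energy, unless something else is named; a barrier is counted from the reactant at its lowest located minimum. For this chair saddle point the calculation finds a barrier of 32.5 kcal/mol in electronic energy above the reactant at its lowest located minimum at ωB97M-V/def2-TZVP//B3LYP-D3(BJ)/def2-SVP in the gas phase. The blind forecast of 27.0 kcal/mol for the barrier in electronic energy above the reactant at its lowest located minimum at ωB97M-V/def2-TZVP//B3LYP-D3(BJ)/def2-SVP in the gas phase came out 5.5 kcal/mol too low. Across the whole step it yields a reaction energy of -21.2 kcal/mol in electronic energy between the separate, relaxed molecules of the two sides at ωB97M-V/def2-TZVP//B3LYP-D3(BJ)/def2-SVP in the gas phase. On this second quantity, the blind forecast of -17.0 kcal/mol for the reaction energy in electronic energy between the separate, relaxed molecules of the two sides at ωB97M-V/def2-TZVP//B3LYP-D3(BJ)/def2-SVP in the gas phase came out 4.2 kcal/mol too high.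

The same saddle point can be quoted in other kinds of energy. With vibrational terms, going from electronic energy to electronic energy with zero-point energy at B3LYP-D3(BJ)/def2-SVP in the gas phase lowers the barrier, counted from the reactant at its lowest located minimum, by 1.3 kcal/mol. Next, going from electronic energy to enthalpy at B3LYP-D3(BJ)/def2-SVP in the gas phase lowers the barrier, counted from the reactant at its lowest located minimum, by 1.7 kcal/mol. The free energy of activation is the difference in free energy between the saddle point and the reactant, thermal and entropic terms included. Its harmonic form is a barrier of 32.3 kcal/mol in free energy (harmonic, 1 atm) above the reactant at its lowest located minimum at ωB97M-V/def2-TZVP//B3LYP-D3(BJ)/def2-SVP in the gas phase. With the other treatment of low modes and the other standard state one has a barrier of 31.9 kcal/mol in free energy (low modes after Grimme, 1 M) above the reactant at its lowest located minimum at ωB97M-V/def2-TZVP//B3LYP-D3(BJ)/def2-SVP in the gas phase.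

Turning to the level of theory, on the geometries optimised at B3LYP-D3(BJ)/def2-SVP, the saddle point's and those of the minima on both sides, the barrier in electronic energy above the reactant at its lowest located minimum in the gas phase comes to 26.4 kcal/mol at B3LYP-D3(BJ)/def2-SVP, 29.8 kcal/mol at B3LYP/6-31G(d), 24.9 kcal/mol at B3LYP-D3(BJ)/6-31G(d), 25.8 kcal/mol at B3LYP-D3(BJ)/def2-TZVP and 32.5 kcal/mol at ωB97M-V/def2-TZVP. Against the level of the geometry, in electronic energy in the gas phase, the change from B3LYP-D3(BJ)/def2-SVP to B3LYP/6-31G(d)//B3LYP-D3(BJ)/def2-SVP raises the barrier, counted from the reactant at its lowest located minimum, by 3.4 kcal/mol. Likewise, in electronic energy in the gas phase, the change from B3LYP-D3(BJ)/def2-SVP to B3LYP-D3(BJ)/6-31G(d)//B3LYP-D3(BJ)/def2-SVP lowers the barrier, counted from the reactant at its lowest located minimum, by 1.5 kcal/mol. The medium remains: going from the gas phase to a conductor-like polarizable continuum model of acetonitrile at B3LYP-D3(BJ)/def2-SVP, in electronic energy, lowers the barrier, counted from the reactant at its lowest located minimum, by 1.3 kcal/mol. For the other solvent, going from the gas phase to the SMD (solvation model based on density) continuum model of toluene at B3LYP-D3(BJ)/def2-SVP, in electronic energy, moves the barrier, counted from the reactant at its lowest located minimum, by 0.1 kcal/mol, which counts as about the same.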